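Let us begin with what hangs on the reacting atoms, as drawn: `Clc1cccc([C:6]([CH:8]=[C:5]=[O:10])=[O:3])c1.CO[C:1]#[CH:4]>>CO[c:1]1[o:3][c:6](-c2cccc(Cl)c2)[cH:8][c:5](=[O:10])[cH:4]1`

On the left-hand molecule, C6 carries the chlorinated phenyl ring and the oxygen O3. C6 is joined through C8, which bears a hydrogen, to the ketene carbon C5, and C5 holds O10. On the other molecule, C1 carries the methoxy group, C4 is the terminal carbon with its hydrogen, and a triple bond ties the two together.

Now we mark up the changes on the board. O3-C1 forms, and C5-C4 forms. O3-C6 drops to a single bond, C8-C5 drops to a single bond, C1-C4 drops to a double bond, and C6-C8 rises to a double bond. The ring of the drawn product has six members, one of them an oxygen.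

The step drawn here, read from left to right, is a [4+2] cycloaddition of an alpha-oxoketene with an alkyne to a 4H-pyran-4-one.

The saddle point and the minima on both sides are optimised at B3LYP-D3(BJ)/def2-SVP, and every other level we use is a single point on those geometries. That leaves us with some open questions. What barrier does the level of the optimisation give? What do the other levels give on those geometries? What reaction energy stands beside each barrier? And by how much does each barrier differ from the one at the level of the optimisation?

To keep our bookkeeping straight, energies are given in electronic energy at B3LYP-D3(BJ)/def2-SVP in the gas phase, unless something else is named, and a barrier is counted from the separated molecules.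

We write the geometry's own level at the top of the board, and the calculation has a barrier in electronic energy above the separated molecules at B3LYP-D3(BJ)/def2-SVP in the gas phase that comes to 2.7 kcal/mol. We keep the name of the functional and change the basis set, and the next line holds a barrier in electronic energy above the separated molecules at B3LYP-D3(BJ)/def2-TZVP//B3LYP-D3(BJ)/def2-SVP in the gas phase that comes to 5.6 kcal/mol. Another name comes beneath it, with a barrier in electronic energy above the separated molecules at M06-2X/6-31G(d)//B3LYP-D3(BJ)/def2-SVP in the gas phase that comes to 6.0 kcal/mol. The last line of this column carries a barrier in electronic energy above the separated molecules at ωB97M-V/def2-TZVP//B3LYP-D3(BJ)/def2-SVP in the gas phase that comes to 9.5 kcal/mol.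

Now we go to the far end of the step, the product against the two starting molecules. The geometry's own level again comes at the top, with a reaction energy of -75.8 kcal/mol in electronic energy between the separate, relaxed molecules of the two sides at B3LYP-D3(BJ)/def2-SVP in the gas phase. Beneath it we write a reaction energy of -68.7 kcal/mol in electronic energy between the separate, relaxed molecules of the two sides at B3LYP-D3(BJ)/def2-TZVP//B3LYP-D3(BJ)/def2-SVP in the gas phase. The third line has a reaction energy of -77.5 kcal/mol in electronic energy between the separate, relaxed molecules of the two sides at M06-2X/6-31G(d)//B3LYP-D3(BJ)/def2-SVP in the gas phase. The column closes with a reaction energy of -70.8 kcal/mol in electronic energy between the separate, relaxed molecules of the two sides at ωB97M-V/def2-TZVP//B3LYP-D3(BJ)/def2-SVP in the gas phase.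

Back at the saddle point, we draw a second column beside the barriers and take the levels in the same order. We start with the change of basis set: in electronic energy in the gas phase, the change from B3LYP-D3(BJ)/def2-SVP to B3LYP-D3(BJ)/def2-TZVP//B3LYP-D3(BJ)/def2-SVP raises the barrier, counted from the separated molecules, by 3.0 kcal/mol. On the third line of the board, in electronic energy in the gas phase, the change from B3LYP-D3(BJ)/def2-SVP to M06-2X/6-31G(d)//B3LYP-D3(BJ)/def2-SVP raises the barrier, counted from the separated molecules, by 3.3 kcal/mol. On the last line, in electronic energy in the gas phase, the change from B3LYP-D3(BJ)/def2-SVP to ωB97M-V/def2-TZVP//B3LYP-D3(BJ)/def2-SVP raises the barrier, counted from the separated molecules, by 6.8 kcal/mol.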